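`c1(cccc(Cl)c1)/C=C/C(N1[C@@H](OC(c2ccc(cc2)[N+](=O)[O-])=N1)c1[c:7]([Cl:6])nc2ccccc2c1)=O.c1ccc[c:3]([O-:1])c1`

The forecaster thought of the ring nitrogen beside C7 the moment it saw `c1(cccc(Cl)c1)/C=C/C(N1[C@@H](OC(c2ccc(cc2)[N+](=O)[O-])=N1)c1[c:7]([Cl:6])nc2ccccc2c1)=O.c1ccc[c:3]([O-:1])c1>>N1([C@H](c2[c:7]([O:1][c:3]3ccccc3)nc3c(cccc3)c2)OC(=N1)c1ccc(cc1)[N+](=O)[O-])C(/C=C/c1cccc(c1)Cl)=O.[Cl-:6]`. In kind, the step is an attack by an anionic nucleophile at an aromatic carbon that carries a halogen. As drawn, C7 carries Cl6 in the substrate, and O1 in the phenoxide bears the negative charge and is bonded to C3. C7-O1 forms and C7-Cl6 breaks, and chloride is the second product.

The forecaster reasoned that the nitrogen would take up the negative charge of the attack, and that the fused benzo ring would spread it further. The forecaster assumed that phenoxide would be a soft, delocalised nucleophile with little eagerness to add, and that chloride would be a good leaving group. The forecaster expected the oxygen to be a weak donor and chloride to depart easily, so the new bond at the transition state should be well formed but long. The carbon-chlorine bond should be clearly stretched at that point. For the barrier, the forecaster pictured the phenoxide bound to the substrate in the gas phase through ion-dipole and other weak contacts. It reasoned that some of this binding would have to be given up to reach C7. The forecaster judged that the activated ring and the good leaving group would have to be set against the stabilised nucleophile and the lost binding, and that this balance would fix one figure for the barrier.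

The source of the energies and coordinates is the neural network potential OrbMol v2. The measure is gas-phase electronic energy, from the complex of the two partners. The step as a whole comes with a reaction energy of -26.6 kcal/mol, between the minima at either end, with the products together as one complex. What the reactants face is a 9.4 kcal/mol barrier. The blind forecast of 17.0 kcal/mol for the barrier lay 7.6 kcal/mol too high. The barrier is counted from a single arrangement and conformer of the partners, and a lower one may exist.

Now the bonds. GFN2-xTB yielded the Wiberg bond orders and the charges. The saddle point has C7-O1 with a bond order of 0.45 at the transition state and C7-Cl6 with a bond order of 0.87. The bond that O1 keeps to its own ring appears as C3-O1 with a bond order of 1.18. Between the two partners, the phenoxide has given up electron density at the transition state, and the substrate has taken up electron density at the saddle point.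

The new bond comes next, with C7-O1 at 1.82 Å in the transition structure. The forecast of 1.87 Å for C7-O1 ended up 0.05 Å too long. The product has a C7-O1 separation of 1.35 Å in the path's last minimum. For the leaving chlorine, the reactant has C7-Cl6 at 1.75 Å at the reactant end, and the saddle point has a C7-Cl6 separation of 1.82 Å in the transition state. The guess of 2.05 Å for C7-Cl6 turned out 0.23 Å too long. The potential aims to copy ωB97M-V with def2-TZVPD. The energy of the saddle point was lowered by three tenths of a kcal/mol, to match DFT on like steps.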